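Which bonds change between the labelled atoms of `c1cc(/[CH:9]=[CH:4]/[CH2:3][SiH3:1])ccn1>>c1cc([C@@H:9]([SiH3:1])[CH:4]=[CH2:3])ccn1`, and what barrier does that step carry?

Si1-C9 has to be made and Si1-C3 has to be broken. The step drawn here, read from left to right, is a 1,3-silyl shift of an allylsilane.

The reactant is a pyridine with one side chain. The ring has five carbons and one nitrogen, and the chain stands on the ring carbon opposite that nitrogen. The three chain carbons run C9, C4, C3 outward from the ring. C9 bears the ring and one hydrogen and is double-bonded to C4. C4 bears one hydrogen, and the ring and C3 stand trans across the double bond. C3 is a methylene carbon, singly bonded to C4 and to Si1. Si1 is the silicon of a silyl group and bears three hydrogens. No atom in either structure carries a formal charge.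

Four atoms react: Si1, C3, C4 and C9. C3 and C9 are the two ends of the three-carbon unit, and C4 is its middle. Si1 starts on the end away from the ring and finishes on the end attached to the ring. Si1-C3 breaks and Si1-C9 forms in the same step. In that step C4-C9 drops to a single bond and C3-C4 rises to a double bond. The ring bonds and the bonds to hydrogen stay as drawn.

In the product C3 is a methylene end, bearing two hydrogens and double-bonded to C4. C9 now bears the ring, Si1, C4 and one hydrogen, and it is a stereocentre, drawn as a single enantiomer.

Both barriers count from the reactant at its lowest located minimum, at B3LYP-D3(BJ)/def2-SVP in the gas phase, with geometries and harmonic frequencies of that level; in this class one molecule passes through the saddle point. Vibrations keep half a quantum each even at absolute zero: the zero-point energy; its change on the way to the saddle point goes into the barrier. In electronic energy 47.2 kcal/mol, with zero-point energy 46.2 kcal/mol: this reaction's correction comes to -1.0 kcal/mol. Over 145 counted reactions of the class: a median of -1.1 kcal/mol, -1.3 kcal/mol to -0.9 kcal/mol for four in five. Among these reactions a correction of -1.1 kcal/mol brought the electronic barrier to the one with zero-point energy, within a margin of 0.2 kcal/mol, in at least four cases in five. Here: 46.1 kcal/mol with the median correction, 46.2 kcal/mol by the calculation: 0.1 kcal/mol apart, inside the margin.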